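How far along its path does the saddle point lie in the step `CO[C@H:5]1[C:3](=O)[CH:2]=[C:7]1c1cccc(F)c1>>CO/[CH:5]=[C:7](\c1cccc(F)c1)[CH:2]=[C:3]=O`, and does this step go with others of its kind?

Let us begin with the bonds that have to be made and broken. One bond breaks outright, and that is C3-C5. Every other change happens on a bond already present: C3-C2 rises to a double bond, C7-C5 rises to a double bond, and C2-C7 drops to a single bond.

As drawn, from left to right, this step is an electrocyclic ring opening of a cyclobutenone to a vinylketene.

Now read the left side atom by atom. C2, C3, C5 and C7 make up a four-membered ring, and all four of these atoms are carbon. C3 is the carbonyl carbon: it carries a doubly bonded oxygen and is joined to C2 and to C5. C2 carries one hydrogen and is joined by a double bond to C7. C7 carries the aryl group, a phenyl ring with a fluorine at the meta position, and it closes the ring through its single bond to C5. C5 is the one saturated carbon of the ring: it carries a hydrogen and a methoxy group, and the drawing gives it a defined configuration.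

Look next at what stands around the breaking bond. One end of C3-C5 bears the carbonyl oxygen, and the other end bears the methoxy group. The aryl group stands on C7, which is bonded to C5 on one side and to C2 on the other.

Then read the right side. The ring is gone, and the same four carbons run as an open chain from C5 through C7 and C2 to C3. C3 now holds the oxygen by a double bond and C2 by a double bond, and these two bonds make up the ketene unit. C2 keeps its hydrogen, and C7 keeps its aryl group. C5 keeps its hydrogen and its methoxy group, and it is now a carbon of the C7-C5 double bond. Nothing enters and nothing leaves: both sides hold the same atoms, and one molecule becomes its isomer.

So how far has the breaking of C3-C5 come at the saddle point, and where does this step stand among the others of its class?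

A bond's progress is the share made of its change in Wiberg bond order from end to end of the path; the energies, electronic, in the gas phase, at B3LYP-D3(BJ)/def2-SVP, count from the minimum at the reactant end of the path. The barrier comes to 21.8 kcal/mol, the reaction energy to -1.1 kcal/mol. The saddle point in numbers: C3-C5 2.09 Å (bond order 0.41). The 632 steps of its class, computed alike, have a median of 59% for how far the breaking bond has come at the saddle point, and eight of ten lie between 56% and 63%; here it is 57%: this step lies at the lower edge of that span, within a point of its end. These steps split at their median reaction energy, -1.5 kcal/mol: the half with the lower reaction energies has its saddle points at a median of 58%, the other half at 60%: in this class the bonds have come less far at the saddle points of the steps with the lower reaction energies; this step is of the half with the higher reaction energies. Three classes computed alike, in the order of their median reaction energies, each with that median and with the median of how far the bonds have come at its saddle points: a Curtius rearrangement, 165 steps: -47.7 kcal/mol, 35%; a loss of carbon dioxide from a beta-lactone ([2+2] cycloreversion to an alkene), 142 steps: -14.7 kcal/mol, 59%; this step's class, 632 steps: -1.5 kcal/mol, 59%. On a next step of this step's class allow for 4 points to either side of the class's median: eight of ten or more of its steps lie within that; less far the lower that next step's reaction energy. At the more reliable ωB97M-V/def2-TZVP the median reaction energy for the Curtius rearrangement would be about -56 kcal/mol in place of -47.7 kcal/mol.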